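`O=[C:6]1[CH2:2][CH:4]=[CH:5][C@H:9](C2CCCC2)[O:8]1`

What stays the same is the ring. I count six atoms in it: C6, C2, C4, C5, C9 and O8, with a carbonyl on C6 and one double bond in the ring, between C4 and C5. Here is the step for the cyclopentyl member: `O=[C:6]1[CH2:2][CH:4]=[CH:5][C@H:9](C2CCCC2)[O:8]1>>O=[C:6]=[O:8].C1CCC(/[CH:9]=[CH:5]/[CH:4]=[CH2:2])C1`. The (trimethylsilyl)methyl member starts from `C[Si](C)(C)C[C@H:9]1[CH:5]=[CH:4][CH2:2][C:6](=O)[O:8]1`.

I read the drawing for both. C2-C6 breaks and C9-O8 breaks in the same step. C6 and O8 leave as carbon dioxide, and O8-C6 rises to a double bond. C2-C4 rises to a double bond, C5-C9 also rises to a double bond, and C4-C5 drops to a single bond. The four carbons C2, C4, C5 and C9 remain as a diene.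

One thing differs: the group on C9. I fix where it sits. C9 is an atom that loses a bond, so the group stands directly on a reacting atom. In one member a cyclopentyl ring is attached there. In the other a methylene is attached there, and silicon stands one carbon away from C9. C6 is two bonds from C9 through O8. C2 is three bonds from C9 through C5 and C4.

What does this swap do to the barrier? How far has each breaking bond come at the transition state? What happens at O8?

Barrier now. Unless something else is named, barriers are counted from the reactant at its lowest located minimum and given in electronic energy, in the gas phase, at ωB97M-V/def2-TZVP//B3LYP-D3(BJ)/def2-SVP. I set the two members side by side: from the cyclopentyl member to the (trimethylsilyl)methyl member the barrier in electronic energy above the reactant at its lowest located minimum at ωB97M-V/def2-TZVP//B3LYP-D3(BJ)/def2-SVP in the gas phase goes down by 6.5 kcal/mol, from 42.5 kcal/mol to 36.0 kcal/mol. There is a second pair of barriers to place beside that one: the barrier in electronic energy above the reactant at its lowest located minimum at B3LYP-D3(BJ)/def2-SVP in the gas phase for the cyclopentyl member, 36.9 kcal/mol, is higher than that for the (trimethylsilyl)methyl member, 30.0 kcal/mol.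

Now the transition states. By bond order is meant the Wiberg bond order in the IAO basis, by charge the IAO charge, at B3LYP-D3(BJ)/def2-SVP. The group stands on C9. The bond to ask about next is C9-O8. C2-C6 is the other one to ask about. How do these two stand in each member? At the transition state of the cyclopentyl member, C2-C6 is less advanced than C9-O8. At the transition state of the (trimethylsilyl)methyl member, C2-C6 is less advanced than C9-O8.

How evenly do the two bonds change? The synchronicity at the transition state of the cyclopentyl member, 0.64, is larger than that at the transition state of the (trimethylsilyl)methyl member, 0.50. Where on the path does the saddle point sit? The transition state is central in both members. Several quantities can go in one line: the two members are about the same in the mean share of their change in bond order that the two breaking bonds have made, the charge on C2, the charge on C9 and the charge on C6, all at the transition state.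

Where does the step end? The reaction energy in electronic energy between the separate, relaxed molecules of the two sides at ωB97M-V/def2-TZVP//B3LYP-D3(BJ)/def2-SVP in the gas phase for the (trimethylsilyl)methyl member, 2.3 kcal/mol, is lower than that for the cyclopentyl member, 3.7 kcal/mol.

That leaves O8, the atom that C9 parts from. The charge on O8 at the transition state of the cyclopentyl member, -0.47 e, is more positive than that at the transition state of the (trimethylsilyl)methyl member, -0.51 e. Does the charge on O8 go along with the barrier here?

In this pair the lower barrier in electronic energy above the reactant at its lowest located minimum at ωB97M-V/def2-TZVP//B3LYP-D3(BJ)/def2-SVP in the gas phase goes with the more negative charge on O8 at the transition state.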